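`CC(=O)[C:9]1=[CH:11][C@@H:6]2[C:1](=O)[O:5][C@H:3]1[C:4](Cl)=[CH:7]2`

Two bonds have to break, C6-C1 and C3-O5, and no new bond has to form between atoms that start apart: `CC(=O)[C:9]1=[CH:11][C@@H:6]2[C:1](=O)[O:5][C@H:3]1[C:4](Cl)=[CH:7]2>>O=[C:1]=[O:5].CC(=O)[c:9]1[cH:3][c:4](Cl)[cH:7][cH:6][cH:11]1`. Reading the left side, a six-membered carbon ring runs through C9, C11, C6, C7, C4 and C3, with the acetyl group on C9 and the chlorine on C4. C6 and C3 are the bridgeheads. A two-atom bridge ties them across the ring: the carbonyl carbon C1 and the ring oxygen O5. On the right side, that bridge has left as carbon dioxide and O5-C1 rises to a double bond. The six ring carbons now form a benzene ring, with C3 between the carbons that bear the acetyl group and the chlorine. C6-C7, C6-C11, C4-C3 and C3-C9, drawn single on the left, gain double-bond character.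

The step drawn here, read from left to right, is a retro-Diels-Alder loss of carbon dioxide from the bicyclic adduct of a 2-pyrone and an alkyne.

Two things are open. How high is the saddle point between these two sides? And how does that height depend on where the count begins and on the method behind the energy?

Convention for these notes: the level is ωB97M-V/def2-TZVP//B3LYP-D3(BJ)/def2-SVP in the gas phase and the energies are given in electronic energy, unless something else is named; a barrier is counted from the reactant at its lowest located minimum. The calculation puts the step at a barrier of 21.4 kcal/mol in electronic energy above the reactant at its lowest located minimum at ωB97M-V/def2-TZVP//B3LYP-D3(BJ)/def2-SVP in the gas phase.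

Now the starting point. There is one reactant molecule here, so no pair of partners enters the count. The path does have an end of its own on the reactant side, and that minimum is a separate zero. The same saddle point then carries a barrier of 19.4 kcal/mol in electronic energy above the minimum at the reactant end of the path at ωB97M-V/def2-TZVP//B3LYP-D3(BJ)/def2-SVP in the gas phase.

Next question: what do other levels make of this saddle point? On the geometries optimised at B3LYP-D3(BJ)/def2-SVP, the saddle point's and those of the minima on both sides, the barrier in electronic energy above the reactant at its lowest located minimum in the gas phase comes to 17.0 kcal/mol at B3LYP-D3(BJ)/def2-SVP, 15.3 kcal/mol at B3LYP-D3(BJ)/def2-TZVP, 20.6 kcal/mol at PBE0-D3(BJ)/def2-SVP, 20.3 kcal/mol at ωB97X-D/def2-TZVP and 21.4 kcal/mol at ωB97M-V/def2-TZVP.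

Each of these can be set against the level that produced the geometries, and three shifts go in the notes. Keeping the functional, going from B3LYP-D3(BJ)/def2-SVP to B3LYP-D3(BJ)/def2-TZVP//B3LYP-D3(BJ)/def2-SVP, in electronic energy in the gas phase, lowers the barrier, counted from the reactant at its lowest located minimum, by 1.7 kcal/mol. Changing the functional, going from B3LYP-D3(BJ)/def2-SVP to PBE0-D3(BJ)/def2-SVP//B3LYP-D3(BJ)/def2-SVP, in electronic energy in the gas phase, raises the barrier, counted from the reactant at its lowest located minimum, by 3.6 kcal/mol. For the third comparison, going from B3LYP-D3(BJ)/def2-SVP to ωB97X-D/def2-TZVP//B3LYP-D3(BJ)/def2-SVP, in electronic energy in the gas phase, raises the barrier, counted from the reactant at its lowest located minimum, by 3.3 kcal/mol.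

Where does the step lead? The right side holds two molecules, carbon dioxide and the ketone `CC(=O)c1cccc(Cl)c1`.

The path ends with a -49.8 kcal/mol reaction energy in electronic energy between the minima at the two ends of the path at ωB97M-V/def2-TZVP//B3LYP-D3(BJ)/def2-SVP in the gas phase. The calculation also finds a -55.2 kcal/mol reaction energy in electronic energy between the minima at the two ends of the path at B3LYP-D3(BJ)/def2-SVP in the gas phase.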